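`N#CC[N:6]=[N+:1]=[N-:2].Fc1cc(F)cc(C[C:4]#[CH:8])c1>>N#CC[n:6]1[n:1][n:2][c:4](Cc2cc(F)cc(F)c2)[cH:8]1`

`C[N:6]=[N+:1]=[N-:2].Fc1cc(F)cc(C[C:4]#[CH:8])c1>>C[n:6]1[n:1][n:2][c:4](Cc2cc(F)cc(F)c2)[cH:8]1`

The two reactions shown share their class: either one, taken from left to right as drawn, is a 1,3-dipolar cycloaddition of an azide to an alkyne.

One group separates the two reactions: the group on N6 is a cyanomethyl group in the cyanomethyl member and a methyl group in the methyl member. The left-hand side of either member holds two molecules. One is an azide, a chain of N6, N1 and N2 with a positive formal charge on N1 and a negative one on N2. The other is a terminal alkyne, whose triple bond C4-C8 has a hydrogen on C8 and, on C4, a methylene carbon leading to a difluorophenyl ring. The right-hand side holds one molecule, a triazole. It has two bonds that the left-hand side lacks, N6-C8 and N2-C4, and these close a five-membered ring of N6, N1, N2, C4 and C8. No atoms bonded on the left-hand side are parted, so no connection is gone; the formal charges on N1 and N2 are gone, and C4-C8 and N1-N2 stand as ring bonds of the triazole. The changed group sits directly on N6, an atom whose bonds change, on both sides: at the end of the azide chain on the left, and on the ring atom N6, now bonded to C8, on the right. In the cyanomethyl member a methylene carbon joins the cyano group to N6.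

What is compared throughout is the electronic reaction energy in the gas phase; lower means more negative or less positive, and a lower member is named only where the two differ by more than 1.0 kcal/mol; at neither level is a structure relaxed again: reactants and products stand as optimised at B3LYP-D3(BJ)/def2-SVP; right-hand side less left-hand side, taken between the separate, relaxed molecules of the two sides: that is either member's reaction energy. At B3LYP/def2-SVP the reaction energy of the cyanomethyl member is -69.5 kcal/mol and that of the methyl member -71.1 kcal/mol, so that the methyl member lies 1.6 kcal/mol lower. Taken at B3LYP-D3(BJ)/def2-SVP, the reaction energy is -75.1 kcal/mol in the cyanomethyl member's case and -76.4 kcal/mol in the methyl member's; the methyl member's reaction energy is the lower of the two, by 1.3 kcal/mol. On paper, the methyl member's reaction forwards and the cyanomethyl member's backwards add up to an exchange, whose energy is the methyl member's reaction energy less the cyanomethyl member's. On going from B3LYP/def2-SVP to B3LYP-D3(BJ)/def2-SVP the reaction energy of the cyanomethyl member shifts by -5.6 kcal/mol, the one of the methyl member by -5.3 kcal/mol; with its sign, the difference is -1.6 kcal/mol before and -1.3 kcal/mol after the change, 0.3 kcal/mol apart. For this class the count runs over 697 pairs, which draw on 504 reactions: a reaction energy shifts by 6.4 kcal/mol in the median, a difference by 0.5 kcal/mol (sizes only); eight in ten differences change by 1.0 kcal/mol at most; 446 pairs can be ranked at B3LYP/def2-SVP, and at B3LYP-D3(BJ)/def2-SVP the ranking is unchanged in 388, reversed in 4 and lost, as too close, in 54; this pair was itself counted for the class. For one more pair from the class, carry the difference at B3LYP/def2-SVP over unchanged; eight times out of ten the difference at B3LYP-D3(BJ)/def2-SVP lies within 1.0 kcal/mol of that; the lower member stays the lower in 388 of 446 pairs that can be ranked; single reaction energies are shifted at least twice as much, 6.4 kcal/mol against 0.5 kcal/mol in the median; the accuracy of either level is not what these counts test. This pair's own difference changes by 0.3 kcal/mol between the two settings, within the rule's 1.0 kcal/mol; the ranking is the same both times: the methyl member lies lower at B3LYP/def2-SVP and at B3LYP-D3(BJ)/def2-SVP.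

How often such an estimate holds was counted on some computed cases of the class; for further cases it may hold less often.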